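Two bonds have to be made in `[CH2:1]=[N+:5]=[N-:2].COc1ccc(N=[C:9]=[S:4])cc1>>COc1ccc(/N=[C:9]2\[CH2:1][N:5]=[N:2][S:4]2)cc1`: C1-C9 and N2-S4. In the drawing, C1 is the methylene end of the diazo compound, N2 is its terminal nitrogen, and N5 stands between them. C9 is the central carbon of the isothiocyanate, bonded to S4 and to the nitrogen that bears the methoxyphenyl ring. Nothing has to break outright. C1-N5 drops to a single bond, and C9-S4 drops to a single bond. The new ring holds five atoms: C1, C9, S4, N2 and N5. As drawn, from left to right, this step is a 1,3-dipolar cycloaddition of a diazo compound to an isothiocyanate.

One saddle point can carry several numbers, all correct. How high does it stand, and which of those numbers is meant by the barrier?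

Any height needs a convention before it can be stated: unless something else is named, an energy here is an electronic energy at ωB97M-V/def2-TZVP on geometries from B3LYP-D3(BJ)/def2-SVP in the gas phase and a barrier is counted from the separated molecules. The calculation finds a barrier that comes to 16.9 kcal/mol above the separated molecules, in electronic energy at ωB97M-V/def2-TZVP//B3LYP-D3(BJ)/def2-SVP in the gas phase.

What happens when the bare electronic energy gives way to the other kinds of energy? These form a ladder, and each rung names a further choice. The first rung brings a barrier that comes to 18.2 kcal/mol above the separated molecules, in electronic energy with zero-point energy at ωB97M-V/def2-TZVP//B3LYP-D3(BJ)/def2-SVP in the gas phase. Next stands a barrier that comes to 17.5 kcal/mol above the separated molecules, in enthalpy at ωB97M-V/def2-TZVP//B3LYP-D3(BJ)/def2-SVP in the gas phase. The rung above it brings a barrier that comes to 29.2 kcal/mol above the separated molecules, in free energy (harmonic, 1 atm) at ωB97M-V/def2-TZVP//B3LYP-D3(BJ)/def2-SVP in the gas phase. The treatment of low modes is the next choice, and it brings a barrier that comes to 30.0 kcal/mol above the separated molecules, in free energy (low modes after Grimme, 1 atm) at ωB97M-V/def2-TZVP//B3LYP-D3(BJ)/def2-SVP in the gas phase. The standard state of a free energy for dissolved molecules is the fixed reference concentration, stated per litre, at which every species is taken to stand. With that reference in place, the step carries a barrier that comes to 27.3 kcal/mol above the separated molecules, in free energy (harmonic, 1 M) at ωB97M-V/def2-TZVP//B3LYP-D3(BJ)/def2-SVP in the gas phase. With both choices made, it carries a barrier that comes to 28.1 kcal/mol above the separated molecules, in free energy (low modes after Grimme, 1 M) at ωB97M-V/def2-TZVP//B3LYP-D3(BJ)/def2-SVP in the gas phase.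

From where is the climb counted? Every number so far starts from the separated molecules. The two partners also sit in a complex at the reactant end of the path, and that minimum is a starting point of its own. Over this second zero stands a barrier that comes to 20.8 kcal/mol above the complex of the two partners, in electronic energy at ωB97M-V/def2-TZVP//B3LYP-D3(BJ)/def2-SVP in the gas phase. The free-energy count from the same zero comes with a barrier that comes to 23.6 kcal/mol above the complex of the two partners, in free energy (harmonic, 1 M) at ωB97M-V/def2-TZVP//B3LYP-D3(BJ)/def2-SVP in the gas phase.

How far apart do the two zeros lie? Counted from the complex of the two partners the barrier in electronic energy at B3LYP-D3(BJ)/def2-SVP in the gas phase is 5.5 kcal/mol higher than counted from the separated molecules. Keep basis-set superposition in mind: with a double-zeta basis, partners that sit close use each other's basis functions, so the complex and the saddle point both come out a few kcal/mol too low relative to the separated molecules.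

Where does the path lead? It ends in the five-membered ring of the product. The ring closure has a reaction energy that comes to -1.4 kcal/mol between the minima at the two ends of the path, in electronic energy at B3LYP-D3(BJ)/def2-SVP in the gas phase. It also has a reaction energy that comes to -10.2 kcal/mol between the minima at the two ends of the path, in electronic energy at ωB97M-V/def2-TZVP//B3LYP-D3(BJ)/def2-SVP in the gas phase.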